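How high is the barrier of this reaction, and which number should I quote for it?

Look first at the groups around the reacting atoms in `O=c1o[cH:6][cH:4][cH:7][cH:9]1.O=[N+]([O-])c1ccc([C:3]#[CH:5])cc1>>O=C1O[C@H:6]2[CH:4]=[CH:7][C@@H:9]1[C:3](c1ccc([N+](=O)[O-])cc1)=[CH:5]2`. In the pyrone ring, C6 carries the ring oxygen, and C9 is joined to the carbonyl carbon of the ester group. On the alkyne, C3 carries the nitrophenyl group, and C5 is the terminal carbon with its hydrogen.

As drawn, from left to right, this step is a Diels-Alder reaction of a 2-pyrone with an alkyne.

Two bonds form: C9-C3 and C6-C5. Reading the drawn product, C4-C7 rises to a double bond, while C4-C6 and C9-C7 each drop to a single bond. C3-C5 starts as a triple bond and ends as a double bond.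

Before any number, let us see what someone would expect from these structures alone. The forecaster reasoned that the nitro group would lower the barrier against an unactivated alkyne. It thought an alkyne would be less reactive than a comparably activated alkene. The forecaster mistakenly judged that a diene held in a ring would work against a low barrier; being locked s-cis in fact helps a diene, and it is partial aromaticity that makes a 2-pyrone sluggish. For the whole step, the forecaster reasoned that the pyrone would surrender its ring stabilization. It argued that the bridged product would hold back the energy released. The forecaster still expected a downhill step, with a weak pi bond traded for a new sigma bond.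

Now for the height, and your question about which number to quote. One saddle point can be given several correct numbers, so we need a convention.

Unless something else is named, an energy here is an electronic energy at ωB97M-V/def2-TZVP on geometries from B3LYP-D3(BJ)/def2-SVP in the gas phase, and a barrier is counted from the separated molecules.

The calculation gives a 22.9 kcal/mol barrier in electronic energy above the separated molecules at ωB97M-V/def2-TZVP//B3LYP-D3(BJ)/def2-SVP in the gas phase.

The blind forecast of 27.0 kcal/mol for the barrier in electronic energy above the separated molecules at ωB97M-V/def2-TZVP//B3LYP-D3(BJ)/def2-SVP in the gas phase came out 4.1 kcal/mol too high.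

There is a second place to start counting: the two molecules sitting together as a complex. Here the calculation has a 28.1 kcal/mol barrier in electronic energy above the complex of the two partners at ωB97M-V/def2-TZVP//B3LYP-D3(BJ)/def2-SVP in the gas phase. The gap between the two starting points can also be read at the level of the geometries.

Counted from the complex of the two partners the barrier in electronic energy at B3LYP-D3(BJ)/def2-SVP in the gas phase is 7.1 kcal/mol higher than counted from the separated molecules. Keep basis-set superposition in mind: with a double-zeta basis, partners that sit close use each other's basis functions, so the complex and the saddle point both come out a few kcal/mol too low relative to the separated molecules.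

Next comes the method, with the structures left untouched. Side by side, with the saddle point and the minima on both sides kept as optimised at B3LYP-D3(BJ)/def2-SVP, the barrier in electronic energy above the separated molecules in the gas phase comes to 17.2 kcal/mol at B3LYP-D3(BJ)/def2-SVP, 25.2 kcal/mol at B3LYP/6-31G(d), 19.8 kcal/mol at M06-2X/6-31G(d), 23.1 kcal/mol at M06-2X/def2-TZVP and 22.9 kcal/mol at ωB97M-V/def2-TZVP. Each of those can be set against the geometry's own level. Going from B3LYP-D3(BJ)/def2-SVP to B3LYP/6-31G(d)//B3LYP-D3(BJ)/def2-SVP, in electronic energy in the gas phase, raises the barrier, counted from the separated molecules, by 8.0 kcal/mol. Going from B3LYP-D3(BJ)/def2-SVP to M06-2X/6-31G(d)//B3LYP-D3(BJ)/def2-SVP, in electronic energy in the gas phase, raises the barrier, counted from the separated molecules, by 2.6 kcal/mol. Going from B3LYP-D3(BJ)/def2-SVP to M06-2X/def2-TZVP//B3LYP-D3(BJ)/def2-SVP, in electronic energy in the gas phase, raises the barrier, counted from the separated molecules, by 5.9 kcal/mol.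

The medium is the last thing to vary. Going from the gas phase to a conductor-like polarizable continuum model of toluene at B3LYP-D3(BJ)/def2-SVP, in electronic energy, moves the barrier, counted from the separated molecules, by 0.4 kcal/mol, which counts as about the same, and going from the gas phase to the SMD (solvation model based on density) continuum model of toluene at B3LYP-D3(BJ)/def2-SVP, in electronic energy, moves the barrier, counted from the separated molecules, by 0.3 kcal/mol, which counts as about the same. Going from the gas phase to a conductor-like polarizable continuum model of acetonitrile at B3LYP-D3(BJ)/def2-SVP, in electronic energy, moves the barrier, counted from the separated molecules, by 0.5 kcal/mol, which counts as about the same, and going from the gas phase to the SMD (solvation model based on density) continuum model of acetonitrile at B3LYP-D3(BJ)/def2-SVP, in electronic energy, moves the barrier, counted from the separated molecules, by 0.0 kcal/mol, which counts as about the same.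

That leaves the place where the step leads. The step has a reaction energy of -38.9 kcal/mol in electronic energy between the separate, relaxed molecules of the two sides at ωB97M-V/def2-TZVP//B3LYP-D3(BJ)/def2-SVP in the gas phase.

The blind forecast of -24.0 kcal/mol for the reaction energy in electronic energy between the separate, relaxed molecules of the two sides at ωB97M-V/def2-TZVP//B3LYP-D3(BJ)/def2-SVP in the gas phase came out 14.9 kcal/mol too high.

The path has a reaction energy of -33.6 kcal/mol in electronic energy between the minima at the two ends of the path at ωB97M-V/def2-TZVP//B3LYP-D3(BJ)/def2-SVP in the gas phase.

The geometry's method shows a reaction energy of -29.3 kcal/mol in electronic energy between the minima at the two ends of the path at B3LYP-D3(BJ)/def2-SVP in the gas phase.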